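Start with what the forecaster could see: the two structures, the bonds that change, the level, the medium and the questions asked. What it could not see was any number from the calculation. You now have the same drawing in front of you: `Cl[C:10]([CH:5]=[C:9]=[O:7])=[O:1].C[C:4](CC1CC1)=[O:8]>>C[C@@:4]1(CC2CC2)[O:1][C:10](Cl)=[CH:5][C:9](=[O:7])[O:8]1`.

The step drawn here, read from left to right, is a [4+2] cycloaddition of an alpha-oxoketene with a carbonyl compound to a 1,3-dioxin-4-one.

Partner A is `[O:7]=[C:9]=[CH:5][C:10](=[O:1])Cl`, which bears O1, C5, O7, C9 and C10, and partner B is `C[C:4](=[O:8])CC1CC1`, which bears C4 and O8.

Read the drawing slowly. Which bonds form? Two of them, O1-C4 and C9-O8, and both are carbon-oxygen bonds. What happens to the rest of the skeleton? C4-O8 drops to a single bond, O1-C10 drops to a single bond, C5-C9 drops to a single bond, and C10-C5 rises to a double bond. C10 carries the chlorine, C9 is the central carbon of the ketene unit and carries O7, and C4 carries a methyl and a cyclopropylmethyl group. The product contains a six-membered ring.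

So what would you reason from this drawing alone? The forecaster reasoned that C9 should be strongly electrophilic and that O8 should be the best nucleophilic site on offer. It expected C9-O8 to be the closer of the two contacts at the saddle point. The forecaster thought that the chlorine on C10 would make O1 a weak nucleophile. The forecaster judged that a fully substituted carbonyl carbon like C4 should make O1-C4 the long contact. The forecaster argued that the chlorine should also help the attack of O8 on C9 and should lower the barrier. The forecaster guessed one value for that barrier, counted from the weakly bound complex. The forecaster reasoned that C9-O8 would be close to complete while O1-C4 would stay long, and it concluded that the transition state would be central.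

Now to the calculation. It locates a saddle point with a single imaginary frequency of 136i cm-1. How close has O8 come to C9 there? The optimised structure has a C9-O8 distance of 1.73 Å at the transition state. The forecast of 1.85 Å for C9-O8 is 0.12 Å longer than the calculated value and counts as a hit.

And O1 to C4? Here the computed geometry shows an O1-C4 distance of 2.33 Å. The forecast of 2.45 Å for O1-C4 is 0.12 Å longer than the calculated value and counts as a hit.

Distances alone leave open how far each bond has come, so you need a second measure. The bond orders are of Wiberg's kind, in the IAO basis and the charges are IAO charges, at B3LYP-D3(BJ)/def2-SVP. The saddle point carries C9-O8 with a bond order of 0.48 at the transition state and O1-C4 with a bond order of 0.10. C9-O8 stands at 48% of its change in bond order, and O1-C4 stands at 11% of its change in bond order. By this measure, C9-O8 falls short of the forecaster's guess that it would be close to complete. The two forming bonds have made 30% of their change in bond order on average. On the look of the transition state, the blind forecast that the transition state would be central does not hold: the saddle point is early.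

What about the bonds of the old skeleton? Partner A shows C10-C5 with a bond order of 1.26 at the transition state, O1-C10 with a bond order of 1.67 and C5-C9 with a bond order of 1.36. The carbonyl of partner B shows C4-O8 with a bond order of 1.58. Does charge pass between the partners? Yes: partner A has taken up 0.31 e of charge at the transition state. And which pair of frontier orbitals lies closer? The gap from the HOMO of partner B to the LUMO of partner A at B3LYP-D3(BJ)/def2-SVP, 4.3 eV, is smaller than the gap from the HOMO of partner A to the LUMO of partner B at B3LYP-D3(BJ)/def2-SVP, 7.5 eV.

Follow the path on to its end, and the new ring has an O1-C4 distance of 1.46 Å at the product end of the path and a C9-O8 distance of 1.38 Å.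

Now for the energies. The level is B3LYP-D3(BJ)/def2-TZVP//B3LYP-D3(BJ)/def2-SVP in the gas phase and the energies are given in electronic energy, unless something else is named; a barrier is counted from the complex of the two partners. What does it cost to bend each partner into shape? The electronic distortion energy of partner B at B3LYP-D3(BJ)/def2-SVP in the gas phase, 3.8 kcal/mol, is smaller than that of partner A, 21.8 kcal/mol. Set against that cost stands an electronic interaction energy of -28.5 kcal/mol between the two distorted partners at the transition state at B3LYP-D3(BJ)/def2-SVP in the gas phase. For the step as a whole, the calculation reports a -7.8 kcal/mol reaction energy in electronic energy between the minima at the two ends of the path at B3LYP-D3(BJ)/def2-TZVP//B3LYP-D3(BJ)/def2-SVP in the gas phase.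

And how high is the climb itself? The computed answer is a barrier in electronic energy above the complex of the two partners at B3LYP-D3(BJ)/def2-TZVP//B3LYP-D3(BJ)/def2-SVP in the gas phase that comes to 6.9 kcal/mol. The blind forecast of 16.0 kcal/mol for the barrier in electronic energy above the complex of the two partners at B3LYP-D3(BJ)/def2-TZVP//B3LYP-D3(BJ)/def2-SVP in the gas phase lies 9.1 kcal/mol over the calculated value. For steps of this kind the more reliable ωB97M-V/def2-TZVP puts the reaction energy about 6 kcal/mol lower than B3LYP-D3(BJ)/def2-TZVP does, which would make it about -14 kcal/mol for this step.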